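The reaction `C[Si](C)(C)[C:6]1=[CH:2][C:8](C)(C)[S:9][CH:5]=[CH:3]1>>C[Si](C)(C)/[C:6]([CH:2]=[C:8](C)C)=[CH:3]/[CH:5]=[S:9]` starts from a six-membered ring that holds one sulfur atom, S9. On one side of S9 stands C8, the saturated ring carbon, which carries two methyl groups; on the other side stands C5, a ring carbon with one hydrogen. The trimethylsilyl group sits on C6, which is bonded to C2 and C3, and each of these two neighbours carries one hydrogen. As drawn, from left to right, this step is a six-electron ring opening of a 2H-thiopyran, in which the bond from sulfur to the saturated ring carbon breaks, to an open-chain thiocarbonyl compound with a cis middle double bond. Set side by side, the two drawings show that S9-C8 breaks. S9-C5 rises to a double bond, C8-C2 rises to a double bond and C6-C3 rises to a double bond; C2-C6 drops to a single bond and C3-C5 drops to a single bond. The trimethylsilyl group stays on C6, and S9 ends as the terminal atom of the open chain.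

The saddle point and the minima on both sides were optimised at B3LYP-D3(BJ)/def2-SVP, and every other level here is a single point on those geometries. How high does the step stand at each level, and how far apart are the numbers? What follows is electronic energy at B3LYP-D3(BJ)/def2-SVP in the gas phase wherever nothing else is named, with each barrier counted from the reactant at its lowest located minimum. The passage from the ring to the open chain has a barrier above the reactant at its lowest located minimum, in electronic energy at B3LYP-D3(BJ)/def2-SVP in the gas phase that comes to 23.7 kcal/mol. A single point on the same structures gives a barrier above the reactant at its lowest located minimum, in electronic energy at B3LYP/6-31G(d)//B3LYP-D3(BJ)/def2-SVP in the gas phase that comes to 22.8 kcal/mol. A second single point, with another functional and another basis set, gives a barrier above the reactant at its lowest located minimum, in electronic energy at ωB97X-D/def2-TZVP//B3LYP-D3(BJ)/def2-SVP in the gas phase that comes to 30.7 kcal/mol.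

Now the product end of the step. The open chain stands at a reaction energy of 14.2 kcal/mol between the reactant and the product, each at its lowest located minimum, in electronic energy at B3LYP-D3(BJ)/def2-SVP in the gas phase. The first single point yields a reaction energy of 9.4 kcal/mol between the reactant and the product, each at its lowest located minimum, in electronic energy at B3LYP/6-31G(d)//B3LYP-D3(BJ)/def2-SVP in the gas phase. The second single point yields a reaction energy of 16.2 kcal/mol between the reactant and the product, each at its lowest located minimum, in electronic energy at ωB97X-D/def2-TZVP//B3LYP-D3(BJ)/def2-SVP in the gas phase.

What separates each single-point barrier from the one at the level of the geometry? From B3LYP-D3(BJ)/def2-SVP to B3LYP/6-31G(d)//B3LYP-D3(BJ)/def2-SVP the barrier, counted from the reactant at its lowest located minimum, moves by 0.9 kcal/mol, which counts as about the same; both barriers are in electronic energy in the gas phase. For the second single point, from B3LYP-D3(BJ)/def2-SVP to ωB97X-D/def2-TZVP//B3LYP-D3(BJ)/def2-SVP the barrier, counted from the reactant at its lowest located minimum, rises by 7.0 kcal/mol; both barriers are in electronic energy in the gas phase.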